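In the reaction drawn as `Brc1ccc([C:7]#[N+:8][CH2-:1])cc1.CN(C)C(=O)[C:5]#[N:4]>>CN(C)C(=O)[C:5]1=[N:4][CH2:1][N:8]=[C:7]1c1ccc(Br)cc1`, a para-bromophenyl group sits on C7 of the ylide, and the dimethylamide group sits on C5 of the cyano group, joined through its carbonyl carbon. The step drawn here, read from left to right, is a 1,3-dipolar cycloaddition of a nitrile ylide to a cyano group.

The left side holds two molecules. The nitrile ylide, `Brc1ccc([C:7]#[N+:8][CH2-:1])cc1`, is a chain of C7, N8 and C1: C7 and N8 share a triple bond, N8 carries a formal positive charge, and C1, a methylene end with two hydrogens, carries a formal negative charge. The other molecule, `CN(C)C(=O)[C:5]#[N:4]`, is neutral. Its C5 and N4 share a triple bond, N4 bears no substituent, and the amide nitrogen bears two methyl groups.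

The right side is one molecule, `CN(C)C(=O)[C:5]1=[N:4][CH2:1][N:8]=[C:7]1c1ccc(Br)cc1`. It is an uncharged five-membered ring of three carbon atoms and two nitrogen atoms. Two bonds are new. C7-C5 forms between the carbon bearing the aryl group and the carbon bearing the amide group, and C1-N4 forms between the methylene end and the nitrogen of the cyano group. No link between two atoms is gone, but both triple bonds of the left side are gone as triple bonds: C5-N4 is a double bond on the right, and C7 and N8 share a double bond there. C1 stands between the two nitrogen atoms as a methylene group, with a single bond to each. The formal charges on N8 and C1 are absent from the product.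

By reaction energy is meant the difference between the separate, relaxed molecules of the two sides; the energies are electronic, in the gas phase; one set of geometries, optimised at B3LYP-D3(BJ)/def2-SVP, serves both levels. This step's reaction energy is -56.9 kcal/mol at B3LYP/def2-SVP and -64.3 kcal/mol at B3LYP-D3(BJ)/def2-SVP; the shift is -7.4 kcal/mol. Over 54 counted steps of this class, the shift has its median at -6.7 kcal/mol; -8.5 kcal/mol to -5.1 kcal/mol holds eight of ten; this step, not one of those counted, lies inside that span. For a further step in this class, the reaction energy at B3LYP-D3(BJ)/def2-SVP is estimated as the one at B3LYP/def2-SVP less 6.7 kcal/mol, usually to within 1.8 kcal/mol, as far as that span reaches from the median; what the margin covers is the shift's spread among the counted steps, not the error of either level. For this step the rule yields -56.9 kcal/mol less 6.7 kcal/mol, that is -63.6 kcal/mol; the value computed at B3LYP-D3(BJ)/def2-SVP is -64.3 kcal/mol; the difference, 0.7 kcal/mol, is inside the margin; taken over unchanged, the value at B3LYP/def2-SVP would lie 7.4 kcal/mol from the one at B3LYP-D3(BJ)/def2-SVP.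

How often such an estimate holds was counted on some computed cases of the class; for further cases it may hold less often.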